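Start with the ring: at the saddle point of `[CH:1]#[N+:5][NH-:3].COC(=O)OC[C:7]#[CH:4]>>COC(=O)OC[c:7]1[nH:3][n:5][cH:1][cH:4]1` the reacting atoms form a ring of five, C1, N5, N3, C7 and C4.

Read the partners off the drawing. In `[CH:1]#[N+:5][NH-:3]`, C1 carries one hydrogen and is triple-bonded to N5, which has the formal plus charge. N5 is joined to N3, which carries one hydrogen and the formal minus charge. In `[CH:4]#[C:7]COC(=O)OC`, C4 is the terminal alkyne carbon with its hydrogen, and C7 is the inner alkyne carbon, which carries the methylene group of the methyl carbonate chain. Two bonds form: C1-C4 and N3-C7. They close the five-membered ring of `COC(=O)OC[c:7]1[cH:4][cH:1][n:5][nH:3]1`, where the methylene group stands on C7 and N3 keeps its hydrogen.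

As drawn, from left to right, this step is a 1,3-dipolar cycloaddition of a nitrile imine to an alkyne.

The saddle point and the minima on both sides were optimised at B3LYP-D3(BJ)/def2-SVP; every other level in these notes is a single point on those geometries. Open questions for later me: how high is the barrier at that level? How far does it shift at the other levels, and in which direction? What is the reaction energy at each level?

Here the level is B3LYP-D3(BJ)/def2-SVP in the gas phase, energies are told in electronic energy and a barrier is measured from the separated molecules, save where something else is named.

Shifts go ahead of the barriers in these notes. Begin with the change of basis set under the same functional name: from B3LYP-D3(BJ)/def2-SVP to B3LYP-D3(BJ)/6-31G(d)//B3LYP-D3(BJ)/def2-SVP the barrier, counted from the separated molecules, falls by 1.4 kcal/mol; both barriers are in electronic energy in the gas phase. Then comes the level that differs in both functional name and basis set: from B3LYP-D3(BJ)/def2-SVP to M06-2X/6-31G(d)//B3LYP-D3(BJ)/def2-SVP the barrier, counted from the separated molecules, rises by 1.1 kcal/mol; both barriers are in electronic energy in the gas phase.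

For the barriers themselves, in the same order of levels, with the geometry's own level at the head, on the geometries optimised at B3LYP-D3(BJ)/def2-SVP, the saddle point's and those of the minima on both sides, the barrier in electronic energy above the separated molecules in the gas phase comes to 3.5 kcal/mol at B3LYP-D3(BJ)/def2-SVP, 2.1 kcal/mol at B3LYP-D3(BJ)/6-31G(d) and 4.6 kcal/mol at M06-2X/6-31G(d).

Now the reaction energies, product side against reactant side, again level by level. The calculation has a reaction energy that comes to -116.7 kcal/mol in electronic energy between the separate, relaxed molecules of the two sides at B3LYP-D3(BJ)/def2-SVP in the gas phase. Next comes a reaction energy that comes to -117.3 kcal/mol in electronic energy between the separate, relaxed molecules of the two sides at B3LYP-D3(BJ)/6-31G(d)//B3LYP-D3(BJ)/def2-SVP in the gas phase. The third level brings a reaction energy that comes to -122.6 kcal/mol in electronic energy between the separate, relaxed molecules of the two sides at M06-2X/6-31G(d)//B3LYP-D3(BJ)/def2-SVP in the gas phase. Outside that comparison, ωB97M-V/def2-TZVP, which benchmarks usually find more accurate, gives this step a reaction energy of -116.6 kcal/mol on the same geometries. ωB97M-V/def2-TZVP also gives this step a barrier of 6.5 kcal/mol, though there it is not clearly the better level.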